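Note to self, the step as drawn: `COC(=O)[C:9]1=[C:4](c2cccc(Cl)c2)[CH2:1][N:3]=[N:2][CH2:8]1>>COC(=O)[C:9]([C:4](c1cccc(Cl)c1)=[CH2:1])=[CH2:8].[N:3]#[N:2]`.

As drawn, from left to right, this step is a retro-Diels-Alder loss of dinitrogen from a 3,6-dihydropyridazine to a diene.

C9 carries the methyl ester group, bonded through its carbonyl carbon, and C4 carries a phenyl ring with a chlorine at the meta position. C4 and C9 are joined by a carbon-carbon double bond. C1 is a methylene carbon bonded to C4, and C8 is a methylene carbon bonded to C9; each has two hydrogens and no other substituent. N3 is bonded to C1, N2 is bonded to C8, and N2 and N3 share a double bond, with no hydrogen or substituent on either nitrogen. The heterocycle of the reactant has six members.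

The product side holds two molecules. One is the open-chain diene `[CH2:8]=[C:9]([C:4](=[CH2:1])c1cccc(Cl)c1)C(=O)OC`, in which C4 and C9 are the inner carbons and C1 and C8 are the methylene ends. The other is dinitrogen, `[N:3]#[N:2]`. The ring opens at both of its carbon-nitrogen bonds: C1-N3 breaks and C8-N2 breaks, and two bonds break in all. No pair of atoms gets a connection it lacked in the reactant. Among the connections already there, C1-C4 rises to a double bond, C9-C8 rises to a double bond, and C4-C9 drops to a single bond. N2-N3 rises to a triple bond. The product side has no carbon-nitrogen bond, and its one ring is the chlorophenyl ring.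

The comparison is of electronic energies in the gas phase; by reaction energy is meant the difference between the separate, relaxed molecules of the two sides; both levels are run on one set of geometries, from B3LYP-D3(BJ)/def2-SVP. This step's reaction energy reads -28.8 kcal/mol at B3LYP-D3(BJ)/def2-SVP and -35.2 kcal/mol at B3LYP-D3(BJ)/def2-TZVP; the shift is -6.4 kcal/mol. For this class (345 counted steps), the same change of level shifts the reaction energy by -6.1 kcal/mol in the median, by -6.6 kcal/mol to -5.5 kcal/mol in eight of ten; this step is among those counted and lies inside that span. For a further step in this class, the class's rule gives that step's reaction energy at B3LYP-D3(BJ)/def2-TZVP as the one at B3LYP-D3(BJ)/def2-SVP less 6.1 kcal/mol, give or take 0.6 kcal/mol, that span's farthest reach from its median; it is the shift's spread that the margin measures: how near either level comes to the true value is another matter. This step by the rule: -28.8 kcal/mol less 6.1 kcal/mol comes to -34.9 kcal/mol, where B3LYP-D3(BJ)/def2-TZVP gives -35.2 kcal/mol; the two values lie 0.3 kcal/mol apart, inside the margin.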